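`C=C[C:9]#[N+:5][O-:2].CO[C:8]1=[CH:1]CCC1=O`

Start with the ring of atoms in which the bonds change: at the saddle point of this step, C9, N5, O2, C1 and C8 form a ring of five atoms. Write the reaction down: `C=C[C:9]#[N+:5][O-:2].CO[C:8]1=[CH:1]CCC1=O>>C=C[C:9]1=[N:5][O:2][C@@H:1]2CCC(=O)[C@:8]12OC`. What does the left-hand molecule bring? A chain of three atoms: C9 is triple-bonded to N5, and N5 is bonded to O2. N5 bears a formal plus charge, O2 bears a formal minus charge and C9 carries a vinyl group, so this is a nitrile oxide with a vinyl group on its carbon.

And the other molecule? It is a cyclopentenone: a five-membered carbon ring that holds a ketone and one double bond, C8-C1. C8 carries a methoxy group and is joined to the carbonyl carbon. C1 carries one hydrogen and is joined to a ring methylene.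

Where do the ends of the chain go? C9 meets C8, and O2 meets C1. Two bonds form, C9-C8 and O2-C1. C9-N5 drops to a double bond. C8-C1 drops to a single bond. N5-O2 is drawn single on both sides of the arrow, and the formal charges on N5 and O2 are gone from the product as drawn.

What do you get? The product has a new five-membered ring that holds C9, N5, O2, C1 and C8, and this ring shares C1-C8 with the old carbon ring. C8 now has four neighbours other than hydrogen: C9, C1, the carbonyl carbon and the methoxy oxygen. The vinyl group and the ketone stand in the product as they stood in the reactants.

How high is the barrier to this step?

Energies are electronic, at B3LYP-D3(BJ)/def2-SVP; the barrier is counted from the complex of the two partners; each number in a solvent rests on single points at the gas-phase geometries and is set against the gas phase; 0.5 kcal/mol or less counts as about the same. For this step the calculation finds a barrier of 21.1 kcal/mol in the gas phase. The conductor-like model lowers the barrier by 0.4 kcal/mol in acetonitrile and lowers it by 0.2 kcal/mol in toluene: both count as about the same as in the gas phase. SMD lowers the barrier by 0.1 kcal/mol in acetonitrile and raises it by 0.6 kcal/mol in toluene: the first counts as about the same as in the gas phase. The two continuum models part most for toluene: SMD gives a barrier 0.8 kcal/mol higher than the conductor-like model. The charges are IAO charges. The labelled atoms are C9, N5 and O2 of the nitrile oxide and C8 and C1 of the ring double bond; at them C9-C8 and O2-C1 form, C9-N5 drops to a double bond and C8-C1 drops to a single bond. Signs aside, the labelled atoms bear 0.24 e less charge at the transition state than at the reactant end of the path. In every 100 steps computed alike whose labelled atoms bear over 0.10 e less charge, signs aside, at the transition state, acetonitrile in the conductor-like model lowers the barrier in 31, raises it in 34 and leaves it about the same in 35: this step belongs to the 35 with about the same barrier; in SMD acetonitrile leaves this step's barrier about the same.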